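`CO[C:8](=[S:6])[O:4][c:5]1ccc(Cl)cc1`

The carbon C8 in the drawn molecule carries a methoxy group, a double bond to S6 and a single bond to O4. O4 links C8 to C5, a carbon of a six-membered aromatic ring, and the ring position opposite C5 bears a chlorine atom. The reaction as drawn is `CO[C:8](=[S:6])[O:4][c:5]1ccc(Cl)cc1>>CO[C:8]([S:6][c:5]1ccc(Cl)cc1)=[O:4]`.

The step drawn here, read from left to right, is a 1,3 shift of an aryl group from oxygen to sulfur in O-aryl thiono compounds.

C5-S6 forms and C5-O4 breaks. O4-C8 rises to a double bond, and C8-S6 drops to a single bond. How high is the saddle point between these two ends, and what does the word barrier stand for when the kind of energy, the level or the medium changes?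

A starting convention comes before any number: unless something else is named, an energy here is an electronic energy at ωB97M-V/def2-TZVP on geometries from B3LYP-D3(BJ)/def2-SVP in the gas phase and a barrier is counted from the reactant at its lowest located minimum. The climb to the saddle point comes out as a 45.6 kcal/mol barrier in electronic energy above the reactant at its lowest located minimum at ωB97M-V/def2-TZVP//B3LYP-D3(BJ)/def2-SVP in the gas phase.

What happens when the bare electronic energy gives way to other kinds of energy? Zero-point energy is the vibrational energy that a molecule keeps even at the absolute zero of temperature. With it, the step has a 43.9 kcal/mol barrier in electronic energy with zero-point energy above the reactant at its lowest located minimum at ωB97M-V/def2-TZVP//B3LYP-D3(BJ)/def2-SVP in the gas phase. Enthalpy comes next, with a 43.8 kcal/mol barrier in enthalpy above the reactant at its lowest located minimum at ωB97M-V/def2-TZVP//B3LYP-D3(BJ)/def2-SVP in the gas phase. Free energy brings a 45.0 kcal/mol barrier in free energy (harmonic, 1 atm) above the reactant at its lowest located minimum at ωB97M-V/def2-TZVP//B3LYP-D3(BJ)/def2-SVP in the gas phase. A separate treatment of the low modes brings a 44.2 kcal/mol barrier in free energy (low modes after Grimme, 1 atm) above the reactant at its lowest located minimum at ωB97M-V/def2-TZVP//B3LYP-D3(BJ)/def2-SVP in the gas phase. A change of standard state then gives a 45.0 kcal/mol barrier in free energy (harmonic, 1 M) above the reactant at its lowest located minimum at ωB97M-V/def2-TZVP//B3LYP-D3(BJ)/def2-SVP in the gas phase and a 44.2 kcal/mol barrier in free energy (low modes after Grimme, 1 M) above the reactant at its lowest located minimum at ωB97M-V/def2-TZVP//B3LYP-D3(BJ)/def2-SVP in the gas phase.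

What do other levels make of the same geometries? With the saddle point and the minima on both sides kept as optimised at B3LYP-D3(BJ)/def2-SVP, the barrier in electronic energy above the reactant at its lowest located minimum in the gas phase comes to 44.1 kcal/mol at B3LYP-D3(BJ)/def2-SVP, 42.8 kcal/mol at B3LYP-D3(BJ)/6-31G(d), 47.3 kcal/mol at M06-2X/6-311+G(d,p), 45.1 kcal/mol at PBE0-D3(BJ)/def2-SVP and 45.6 kcal/mol at ωB97M-V/def2-TZVP.

Each of these can be held against the level of the geometries themselves. Take the other basis set: set against B3LYP-D3(BJ)/def2-SVP, B3LYP-D3(BJ)/6-31G(d)//B3LYP-D3(BJ)/def2-SVP lowers the barrier, counted from the reactant at its lowest located minimum, by 1.3 kcal/mol; both barriers are in electronic energy in the gas phase. Then, set against B3LYP-D3(BJ)/def2-SVP, PBE0-D3(BJ)/def2-SVP//B3LYP-D3(BJ)/def2-SVP moves the barrier, counted from the reactant at its lowest located minimum, by 1.0 kcal/mol: the two values count as about the same; both barriers are in electronic energy in the gas phase. For the remaining method, set against B3LYP-D3(BJ)/def2-SVP, M06-2X/6-311+G(d,p)//B3LYP-D3(BJ)/def2-SVP raises the barrier, counted from the reactant at its lowest located minimum, by 3.2 kcal/mol; both barriers are in electronic energy in the gas phase.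

Does a surrounding continuum move the saddle point? Four calculations address this, two for each medium. Going from the gas phase to a conductor-like polarizable continuum model of acetonitrile at B3LYP-D3(BJ)/def2-SVP, in electronic energy, moves the barrier, counted from the reactant at its lowest located minimum, by 0.1 kcal/mol: the two values count as about the same, and going from the gas phase to the SMD (solvation model based on density) continuum model of acetonitrile at B3LYP-D3(BJ)/def2-SVP, in electronic energy, moves the barrier, counted from the reactant at its lowest located minimum, by 0.1 kcal/mol: the two values count as about the same. For the second medium, going from the gas phase to a conductor-like polarizable continuum model of toluene at B3LYP-D3(BJ)/def2-SVP, in electronic energy, moves the barrier, counted from the reactant at its lowest located minimum, by 0.0 kcal/mol: the two values count as about the same, and going from the gas phase to the SMD (solvation model based on density) continuum model of toluene at B3LYP-D3(BJ)/def2-SVP, in electronic energy, moves the barrier, counted from the reactant at its lowest located minimum, by 0.0 kcal/mol: the two values count as about the same.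

Where does the step lead? In the product, S6 holds the aromatic ring and C8 carries the methoxy group.

The step has a reaction energy of -18.9 kcal/mol in electronic energy between the minima at the two ends of the path at ωB97M-V/def2-TZVP//B3LYP-D3(BJ)/def2-SVP in the gas phase.

The path also shows a reaction energy of -17.0 kcal/mol in electronic energy between the minima at the two ends of the path at B3LYP-D3(BJ)/def2-SVP in the gas phase.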